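The reactant `[CH2:1]=[CH:4][C@@H:3]([O:6][C:5]#[N:8])Oc1ccccc1` carries two oxygen substituents on one carbon: C3 holds a phenoxy group and O6, and O6 belongs to a cyanate group, in which it is bonded to C5 and C5 is triply bonded to N8. Next to C3 stands a vinyl group, in which C4 is double-bonded to the terminal methylene carbon C1. The step as drawn is `c1ccc(O[C@@H:3]([CH:4]=[CH2:1])[O:6][C:5]#[N:8])cc1>>c1ccc(O/[CH:3]=[CH:4]\[CH2:1][N:8]=[C:5]=[O:6])cc1`. Setting the two sides against each other shows where each group ends up. The phenoxy oxygen stays on C3 on both sides of the arrow, and the cyanate unit moves from C3 to the other end of the three-carbon chain. Counting along the reactant from N8 through C5, O6, C3 and C4 to C1 gives a chain of six atoms, and its two ends are the atoms that become bonded. N8-C1 forms and O6-C3 breaks. In the three-carbon chain, C4-C1 drops to a single bond and C3-C4 rises to a double bond. In the cyanate unit, C5-O6 rises to a double bond, and N8-C5, a triple bond in the reactant, is a double bond in the product. The product `[O:6]=[C:5]=[N:8][CH2:1]/[CH:4]=[CH:3]\Oc1ccccc1` thus has an isocyanate group on the methylene carbon C1 and a phenoxy group on the new alkene carbon C3. At the transition state of this step the reacting atoms C1, C4, C3, O6, C5 and N8 form a ring of six atoms. Energies are electronic, at B3LYP-D3(BJ)/def2-SVP; the barrier is counted from the minimum at the reactant end of the path; each number in a solvent rests on single points at the gas-phase geometries and is set against the gas phase; 0.5 kcal/mol or less counts as about the same. For this rearrangement the calculation gives a barrier of 9.9 kcal/mol in the gas phase. Acetonitrile lowers the barrier by 3.1 kcal/mol in the conductor-like model and lowers it by 3.8 kcal/mol in SMD. Toluene lowers the barrier by 1.6 kcal/mol in the conductor-like model and lowers it by 2.1 kcal/mol in SMD. Of the two solvents in the conductor-like model, acetonitrile gives the lower barrier, by 1.5 kcal/mol. The charges are IAO charges. The labelled atoms are the three carbons C1, C4 and C3 of the allyl chain and the cyanate atoms O6, C5 and N8, and the bonds that change at them are N8-C1, which forms, O6-C3, which breaks, and C5-O6, C3-C4, N8-C5 and C4-C1, which change their order. Signs aside, the labelled atoms bear 0.19 e more charge at the transition state than at the reactant end of the path. Take 100 steps computed alike whose labelled atoms bear over 0.10 e more charge, signs aside, at the transition state: acetonitrile in the conductor-like model lowers the barrier in 71 of them, leaves it about the same in 20 and raises it in 9; this step is among the 71 with the lower barrier; in SMD acetonitrile lowers this step's barrier.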